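`c1cncc([C:7]2=[CH:5][CH2:9]O[CH2:8]2)c1>>c1cncc(-[c:7]2[cH:5][cH:9]o[cH:8]2)c1.[H][H]`

`c1cc([C:7]2=[CH:5][CH2:9]O[CH2:8]2)co1>>c1cc(-[c:7]2[cH:5][cH:9]o[cH:8]2)co1.[H][H]`

One class holds both reactions shown: taken from left to right as drawn, either one is a loss of dihydrogen from a five-membered ring (a 1,4-elimination across the ring).

The single change between the two structures is the group on C7: a 3-pyridyl group in the 3-pyridyl member, a 3-furyl group in the 3-furyl member. On the left-hand side of both members stands one molecule, a five-membered ring made up of C7, C5, C9, the ring oxygen and C8, with a double bond between C7 and C5, with H9 on C9 and with H8 on C8. On the right-hand side stand two molecules: a furan ring that carries the group, and dihydrogen. In both members C9-H9 breaks and H8-C8 breaks, and H8-H9 is the new bond, the one bond of the dihydrogen molecule. Within the ring, C7-C5 drops to a single bond, C8-C7 rises to a double bond, and C5-C9 rises to a double bond. The group stands on C7 on both sides of the reaction. C7 is thus itself an atom whose ring bonds change; it is bonded directly to C8, the carbon that bears H8 on the left-hand side, and lies two bonds from C9, the carbon that bears H9 there.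

For both members the reaction energy is taken between the separate, relaxed molecules of the two sides, right-hand side less left-hand side; the same structures, those optimised at B3LYP-D3(BJ)/def2-SVP, are used at both levels; lower means further towards the negative; at 1.0 kcal/mol or less apart, two reaction energies are too close to call; the four reaction energies are electronic energies, computed for the gas phase. At M06-2X/def2-TZVP the 3-pyridyl member shows a reaction energy of 14.1 kcal/mol, the 3-furyl member one of 15.1 kcal/mol; neither is named as the lower, since 1.0 kcal/mol is too close to call. At ωB97M-V/def2-TZVP the reaction energy of the 3-pyridyl member is 14.7 kcal/mol and that of the 3-furyl member 15.8 kcal/mol, so that the 3-pyridyl member lies 1.1 kcal/mol lower. On paper, the 3-furyl member's reaction forwards and the 3-pyridyl member's backwards add up to an exchange, whose energy is the 3-furyl member's reaction energy less the 3-pyridyl member's. As the level changes, the 3-pyridyl member's reaction energy shifts by +0.6 kcal/mol, the 3-furyl member's by +0.7 kcal/mol: the difference goes from +1.0 kcal/mol to +1.1 kcal/mol, a change of 0.1 kcal/mol. The count for this class covers 213 pairs built from 178 reactions: the median shift of a reaction energy is 1.3 kcal/mol in size, the median change of a difference 0.1 kcal/mol; eight in ten differences change by 0.2 kcal/mol or less; of 90 pairs with a lower member at M06-2X/def2-TZVP, that member is still the lower at ωB97M-V/def2-TZVP in 87, the other one in none, and the call is too close in 3; the pairs counted for the class include this pair. If a pair is a new one of this class, carry the difference at M06-2X/def2-TZVP over unchanged; eight times out of ten the difference at ωB97M-V/def2-TZVP lies within 0.2 kcal/mol of that; the ranking is kept in 87 of 90 ranked pairs; single reaction energies are shifted at least twice as much, 1.3 kcal/mol against 0.1 kcal/mol in the median; what is measured is the change of level, not the error of either level. Carried over unchanged, this pair's difference would be off by 0.1 kcal/mol, within the 0.2 kcal/mol allowed; at M06-2X/def2-TZVP no lower member can be named, while at ωB97M-V/def2-TZVP the 3-pyridyl member lies lower.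

How often such an estimate holds was counted on some computed cases of the class; for further cases it may hold less often.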